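The bonds to be made and changed can be read from the labels in `COc1cccc(/[C:4](=[N:8]\C)[N:9]=[N+:7]=[N-:1])c1>>COc1cccc(-[c:4]2[n:8](C)[n:1][n:7][n:9]2)c1`. As drawn, from left to right, this step is an azide-tetrazole ring closure. N8-N1 is the one bond that forms, and no bond breaks outright: every atom stays joined to the neighbours it has in the reactant. The reactant is one neutral molecule and the product is an isomer of it, with no partner involved and nothing lost. The centre of the reactant is C4, a carbon with three neighbours: the aryl ring, N8 and N9. N8 is joined to C4 by a double bond and carries a methyl group, and that methyl group stands trans to the azide group across the double bond. The azide group is a chain of three nitrogens, N9, N7 and N1, attached to C4 through N9. As drawn, N7 carries a formal positive charge and N1, the terminal atom of the chain, a formal negative charge. The aryl ring on C4 is a benzene ring with a methoxy group meta to the carbon that bears C4, and both ring positions next to that carbon carry hydrogen.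

In the reactant N1 is bonded to N7 alone, while N8 is bonded to C4 and to the methyl carbon. The new bond N8-N1 joins the terminal atom of the chain to N8. The product has a five-membered ring of one carbon and four nitrogens, in the order C4, N8, N1, N7, N9. In the drawing of this ring with alternating bonds, N8-C4 and N9-N7 each drop to a single bond and C4-N9 rises to a double bond. The product carries no formal charges. The methyl group stays on N8, now a ring atom, and the aryl group stays on C4, which is also a ring atom. These two substituted atoms are neighbours in the ring. N1, N7 and N9 carry no substituent in the product.

At B3LYP-D3(BJ)/def2-SVP in the gas phase: electronic energies, counted from the minimum at the reactant end of the path; a bond's progress is the share made of its change in Wiberg bond order between the path's two ends. The barrier comes to 13.0 kcal/mol, the reaction energy to -18.4 kcal/mol. At the saddle point N8-N1 measures 2.20 Å (bond order 0.32). At the saddle point the forming bond has come 23% of its way; its class, 382 steps computed alike, has a median of 36%, with eight of ten from 23% to 39%: this step lies at the lower edge of that span, within a point of its end. These steps split at their median reaction energy, +0.9 kcal/mol: the half with the lower reaction energies has its saddle points at a median of 25%, the other half at 38%: in this class the bonds have come less far at the saddle points of the steps with the lower reaction energies; this step is of the half with the lower reaction energies. Three classes computed alike, in the order of their median reaction energies, each with that median and with the median of how far the bonds have come at its saddle points: 78 steps of the kind a Diels-Alder reaction with an alkyne as the dienophile: -54.9 kcal/mol, 29%; 209 steps of the kind a four-electron ring opening of a 2H-oxete: -27.6 kcal/mol, 48%; this step's own class, 382 steps: +0.9 kcal/mol, 36%. In this step's class the bonds have come within 13 points of the class's median in eight of ten or more of the steps: so much to allow for on a next step of the class; less far the lower that next step's reaction energy. At the more reliable ωB97M-V/def2-TZVP the median reaction energy for this step's class would be about -5 kcal/mol in place of +0.9 kcal/mol, so over half of the steps counted for it are downhill, not uphill.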